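I start with what is drawn. The amino member is `C/[N:8]=[C:3](O)\[CH:9]=[CH:6]\N`, the hydroxy member is `C/[N:8]=[C:3](O)\[CH:9]=[CH:6]\O`. Both chains run N8, C3, C9, C6. N8 carries a methyl group. C3 carries a hydroxy group. C9 carries only hydrogen. The varied group sits on C6 itself, an atom that takes on a new bond. C6-N8 forms, and a ring of four atoms closes. C3-N8 drops to a single bond. C3-C9 rises to a double bond. C6-C9 drops to a single bond. The amino product is `CN1C(O)=CC1N`, the hydroxy product `CN1C(O)=CC1O`.

What would one expect from that alone? The forecaster reasoned that the group at the chain end feeds its lone pair through the chain toward the imine nitrogen. It reasoned that this conjugation steadies the open reactant and should vanish once the end carbon turns tetrahedral. The forecaster judged the amino group the stronger donor, so the amino reactant should have more to give up on the way to the top. It mistakenly thought that the hydroxy hydrogen could also keep the reacting ends close, though C6-C9 is drawn E, which puts the hydroxy group on C6 too far from N8 for a hydrogen bond. The hydroxy compound was therefore expected to close more easily, with a moderate separation between the two.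

Now I need energies. For what comes next, energies are given in electronic energy at ωB97M-V/def2-TZVP//B3LYP-D3(BJ)/def2-SVP in the gas phase, unless something else is named, and a barrier is counted from the minimum at the reactant end of the path. I commit to the difference at once: the barrier in electronic energy above the minimum at the reactant end of the path at ωB97M-V/def2-TZVP//B3LYP-D3(BJ)/def2-SVP in the gas phase of the hydroxy member lies 2.5 kcal/mol above that of the amino member. On the order of the two barriers: the blind forecast that the hydroxy member would have the lower barrier does not hold: the barrier in electronic energy above the minimum at the reactant end of the path at ωB97M-V/def2-TZVP//B3LYP-D3(BJ)/def2-SVP in the gas phase for the amino member, 45.4 kcal/mol, is lower than that for the hydroxy member, 47.9 kcal/mol. On the size of the gap: the blind forecast of 3.0 kcal/mol for the gap by which the hydroxy member would lie below the other, both barriers taken in electronic energy above the minimum at the reactant end of the path at ωB97M-V/def2-TZVP//B3LYP-D3(BJ)/def2-SVP in the gas phase, came out 5.5 kcal/mol too large.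

Next I look at the two transition states. The group stands on C6. The bond to ask about is C6-N8. The calculation gives that C6-N8 at the transition state of the amino member, 2.16 Å, and that bond at the transition state of the hydroxy member, 2.14 Å, are about the same. As for the place on the path, the transition state is central in both members.

Then the charges on the two atoms that join. A word on terms: by bond order is meant the Wiberg bond order in the IAO basis, by charge the IAO charge, at B3LYP-D3(BJ)/def2-SVP. At the substituted carbon, the calculation gives that the charge on C6 at the transition state of the amino member, 0.09 e, is more negative than that at the transition state of the hydroxy member, 0.18 e. At the nitrogen, the charge on N8 at the transition state of the amino member, -0.44 e, is more negative than that at the transition state of the hydroxy member, -0.41 e.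

Where does each step end? According to the calculation, the reaction energy in electronic energy between the minima at the two ends of the path at ωB97M-V/def2-TZVP//B3LYP-D3(BJ)/def2-SVP in the gas phase for the amino member, 25.5 kcal/mol, is higher than that for the hydroxy member, 21.7 kcal/mol.

Finally I check the barriers at the level of the geometries. There the calculation gives a barrier for the amino member of 44.9 kcal/mol in electronic energy above the minimum at the reactant end of the path at B3LYP-D3(BJ)/def2-SVP in the gas phase. Its counterpart is a barrier for the hydroxy member of 47.3 kcal/mol in electronic energy above the minimum at the reactant end of the path at B3LYP-D3(BJ)/def2-SVP in the gas phase.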